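What stands on the reacting atoms as drawn? The diene `Br[C:7]([CH:5]=[CH2:4])=[CH2:6]` is a chain of four carbons running C4, C5, C7, C6. Its two ends, C4 and C6, are unsubstituted methylene groups. Bromine stands on the inner carbon C7, right next to C6, while C5, next to C4, bears a hydrogen. The imine `C/[N:3]=[CH:1]/c1ccncc1` offers a carbon-nitrogen double bond between C1 and N3. Its nitrogen N3 carries a methyl group, and its carbon C1 carries a hydrogen and a pyridine ring, joined through the ring carbon opposite the ring nitrogen.

Which bonds can these two molecules make? Two bonds form on every path, and each end of the diene must meet one end of the imine. On the meta paths C6-C1 and C4-N3 form, as in `Br[C:7]([CH:5]=[CH2:4])=[CH2:6].C/[N:3]=[CH:1]/c1ccncc1>>C[N:3]1[CH2:4][CH:5]=[C:7](Br)[CH2:6][C@H:1]1c1ccncc1`. On the para paths C4-C1 and C6-N3 form, as in `Br[C:7]([CH:5]=[CH2:4])=[CH2:6].C/[N:3]=[CH:1]/c1ccncc1>>C[N:3]1[CH2:6][C:7](Br)=[CH:5][CH2:4][C@H:1]1c1ccncc1`. Either way C1-N3 drops to a single bond, C5-C7 rises to a double bond, and C4-C5 and C6-C7 each drop to a single bond. The ring that closes has six atoms and keeps bromine on C7. In the meta product `C[N:3]1[CH2:4][CH:5]=[C:7](Br)[CH2:6][C@H:1]1c1ccncc1` C6 links C7 to C1, and in the para product `C[N:3]1[CH2:6][C:7](Br)=[CH:5][CH2:4][C@H:1]1c1ccncc1` C6 links C7 to N3. Each pairing comes in an exo and an endo form, whose products are drawn as mirror images, with opposite configurations at C1, though each path gives both enantiomers. That makes four paths from the same starting structures: exo meta, endo para, exo para and endo meta.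

How would the four barriers rank, judged from the structures alone? The forecaster reasoned that the pyridine ring would make C1 the electrophilic end of the imine and N3 the nucleophilic end. It reasoned that bromine on C7 would make C6 the most nucleophilic end of the diene. The forecaster expected that pairing C6 with C1 would be the good match, and that the para paths would lie above the meta paths. The forecaster judged that exo should lie somewhat below endo within each pairing, and that the endo penalty should be larger on the para side. The forecaster expected that the barriers would rise from exo meta through endo meta and exo para to endo para.

Unless the sentence names something else, read every energy as electronic energy at ωB97M-V/def2-TZVP on geometries from B3LYP-D3(BJ)/def2-SVP in the gas phase and every barrier as measured from the separated molecules. The blind forecast that the barriers would rise in the order the exo meta path, the endo meta path, the exo para path and the endo para path does not hold: in rising order of the barrier in electronic energy above the separated molecules at ωB97M-V/def2-TZVP//B3LYP-D3(BJ)/def2-SVP in the gas phase: the exo meta path, 20.5 kcal/mol, and the exo para path, 21.4 kcal/mol, about the same; the endo meta path, 22.8 kcal/mol; the endo para path, 25.2 kcal/mol.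

How close do the two exo paths stand? The barrier in electronic energy above the separated molecules at ωB97M-V/def2-TZVP//B3LYP-D3(BJ)/def2-SVP in the gas phase of the exo para path and that of the exo meta path lie 0.9 kcal/mol apart, which counts as about the same. The exo meta path and the exo para path lie too close to name a winner. Within the meta pairing, the barrier in electronic energy above the separated molecules at ωB97M-V/def2-TZVP//B3LYP-D3(BJ)/def2-SVP in the gas phase of the exo meta path lies 2.3 kcal/mol below that of the endo meta path. Across the pairings, the barrier in electronic energy above the separated molecules at ωB97M-V/def2-TZVP//B3LYP-D3(BJ)/def2-SVP in the gas phase of the endo para path lies 4.7 kcal/mol above that of the exo meta path.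

What of the ring products themselves? For these, in rising order of the reaction energy in electronic energy between the separate, relaxed molecules of the two sides at ωB97M-V/def2-TZVP//B3LYP-D3(BJ)/def2-SVP in the gas phase: the endo para path, -33.8 kcal/mol, and the exo para path, -33.8 kcal/mol, and the endo meta path, -33.2 kcal/mol, and the exo meta path, -33.2 kcal/mol, about the same.

Now the transition states. Bond orders are Wiberg bond orders in the IAO basis and charges are IAO charges, at B3LYP-D3(BJ)/def2-SVP. The transition state is early in all four paths.

How far has each new bond come on each path? On average the two forming bonds stand at 36% of their change in bond order at the transition state of the exo meta path, and at the transition state of the exo meta path, C4-N3 is further along than C6-C1. That structure shows a synchronicity of 0.53 at the transition state of the exo meta path. Turning to the endo para path, on average the two forming bonds stand at 39% of their change in bond order at the transition state of the endo para path, and at the transition state of the endo para path, C6-N3 is further along than C4-C1. Its saddle point has a synchronicity of 0.67 at the transition state of the endo para path. For the exo para path, on average the two forming bonds stand at 35% of their change in bond order at the transition state of the exo para path, and at the transition state of the exo para path, C6-N3 is further along than C4-C1. This structure comes with a synchronicity of 0.48 at the transition state of the exo para path. On the endo meta path, on average the two forming bonds stand at 39% of their change in bond order at the transition state of the endo meta path, and at the transition state of the endo meta path, C6-C1 is less advanced than C4-N3. Here the calculation has a synchronicity of 0.60 at the transition state of the endo meta path.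

N3 receives a new bond on every path. What charge does it carry at each transition state? In rising order of the charge on N3 at the transition state: the endo para path, -0.22 e, and the endo meta path, -0.21 e, about the same; the exo meta path, -0.18 e, and the exo para path, -0.17 e, about the same.

Does the charge on N3 at the transition state go along with the barrier?

Among the four paths, in every pair that differs in both, the lower barrier in electronic energy above the separated molecules at ωB97M-V/def2-TZVP//B3LYP-D3(BJ)/def2-SVP in the gas phase goes with the less negative charge on N3 at the transition state; in one further pair the barrier differs though that charge does not.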